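`CCOC(=O)[C:5]1=[C:1](C)[CH2:7][C:6](=[O:4])[CH2:8]1>>CCOC(=O)[C:5]([C:1](C)=[CH2:7])=[CH2:8].[C-:6]#[O+:4]`

`CC(=O)N(C)[C:5]1=[C:1](C)[CH2:7][C:6](=[O:4])[CH2:8]1>>CC(=O)N(C)[C:5]([C:1](C)=[CH2:7])=[CH2:8].[C-:6]#[O+:4]`

The two reactions shown share their class: either one, taken from left to right as drawn, is a cheletropic loss of carbon monoxide from a cyclic ketone to a diene.

One group separates the two reactions: on C5, the ethoxycarbonyl member carries an ethoxycarbonyl group, joined through its carbonyl carbon, and the acetyl(methyl)amino member carries an acetyl(methyl)amino group, joined through nitrogen. The left-hand side of each member is one molecule, a cyclic ketone with a five-membered ring. That ring holds C5, C1, C7, C6 and C8 in this order: C6 is the ketone carbon and bears O4, C7 and C8 are the methylene carbons on either side of it, and C1 is joined to C5 by the ring's double bond. The right-hand side is two molecules: carbon monoxide, made of C6 and O4, and an open-chain diene with the carbon backbone C7, C1, C5, C8. Two bonds of the left-hand side are lost, C7-C6 and C8-C6, and the ring is gone with them. C7-C1 and C5-C8, single on the left-hand side, are double bonds on the right-hand side; C1-C5 is double on the left-hand side and single on the right-hand side. C6-O4 is drawn double in the ketone and triple in carbon monoxide. The changed group stands on C5 on each side, on an atom whose bonds change: C5 belongs to C1-C5 and to C5-C8.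

Only the kind of energy changes; level and medium stay B3LYP-D3(BJ)/def2-SVP and the gas phase; lower means more negative or less positive, and a lower member is named only where the two differ by more than 1.0 kcal/mol; the four numbers rest on the structures optimised at B3LYP-D3(BJ)/def2-SVP, on which the harmonic frequencies are computed at the same level; for both members the reaction energy is taken between the separate, relaxed molecules of the two sides, right-hand side less left-hand side; the conditions behind a free energy are an ideal gas at 1 atm for each molecule, and 298.15 K; both reactions split one molecule into two; the entropy gained with the new free motion enters only the free energy, with a minus sign.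

In electronic energy, 35.9 kcal/mol is computed as the reaction energy of the ethoxycarbonyl member, 31.1 kcal/mol as that of the acetyl(methyl)amino member, so that the acetyl(methyl)amino member lies 4.8 kcal/mol lower.

The reaction energies in free energy are 21.7 kcal/mol (the ethoxycarbonyl member) and 17.0 kcal/mol (the acetyl(methyl)amino member): the acetyl(methyl)amino member is lower in reaction energy by 4.7 kcal/mol.

Subtracting the ethoxycarbonyl member's reaction energy from the acetyl(methyl)amino member's gives the energy of a formal exchange: the acetyl(methyl)amino member's reaction forwards, the ethoxycarbonyl member's backwards.

The ethoxycarbonyl member's reaction energy shifts by -14.2 kcal/mol between electronic energy and free energy; the acetyl(methyl)amino member's shifts by -14.1 kcal/mol; the difference between the two changes by 0.1 kcal/mol, from -4.8 kcal/mol to -4.7 kcal/mol.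

For this class the count runs over 320 pairs, which draw on 264 reactions: 0.3 kcal/mol is the median size of a difference's change, 14.8 kcal/mol that of a reaction energy's shift; in eight pairs out of ten the change is 0.7 kcal/mol or less; for the 192 pairs that can be ranked in electronic energy, the ranking in free energy is the same in 163, reversed in none and too close to call in 29; this pair is part of that count.

For one more pair from the class, take the difference in free energy to be its value in electronic energy: within 0.7 kcal/mol of that value eight times out of ten; the ranking is kept in 163 of 192 ranked pairs; the 0.3 kcal/mol of a difference compares with 14.8 kcal/mol for a reaction energy on its own: at least double; agreement between the two settings is counted; the accuracy of the harmonic treatment is a separate matter.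

For this pair the rule is off by 0.1 kcal/mol, a miss within the 0.7 kcal/mol that covers eight pairs in ten; in electronic energy as in free energy, the lower reaction energy belongs to the acetyl(methyl)amino member.

How often such an estimate holds was counted on some computed cases of the class; for further cases it may hold less often.

B3LYP-D3(BJ)/def2-SVP puts the electronic reaction energies too high: on the same geometries ωB97M-V/def2-TZVP gives +30.4 kcal/mol for the ethoxycarbonyl member and +25.7 kcal/mol for the acetyl(methyl)amino member.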